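The question is how high the barrier of `[CH3:7][OH:1].CC(C)(C)OC[C:4](C)=[O:5]>>[CH2:7]=[O:1].CC(C)(C)OC[C@H:4](C)[OH:5]` lies, how long the forming bonds are at its transition state, and what that transition state looks like.

What the forecaster could see were the structures, the bonds that change, the level and the medium; what it could not see was any number of the calculation. As drawn, from left to right, this step is an uncatalysed transfer of two hydrogens from an alcohol to a carbonyl group. Partner A is `[CH3:7][OH:1]`, which bears O1, C7, H1 and H7, and partner B is `C[C:4](=[O:5])COC(C)(C)C`, which bears C4 and O5. In partner A, C7 carries O1 and three hydrogens, among them H7, and O1 carries H1. In partner B, C4 is double-bonded to O5 and carries a methyl group and a methylene group, which leads through an ether oxygen to a tert-butyl group. On the right of the arrow, C7 and O1 are double-bonded, C4 carries the former H7 and O5, and O5 carries the former H1. As drawn, H7-C4 and H1-O5 form, while H7-C7 and O1-H1 break. C7-O1 rises to a double bond, and C4-O5 drops to a single bond.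

The forecaster reasoned that H1 alone would have to activate the carbonyl group in the absence of any metal or acid. The forecaster thought that H7-C7 would have to stretch far before C4 became a good hydride acceptor. The forecaster reasoned that a ketone would be less electrophilic than an aldehyde. From these points the forecaster inferred a figure for the barrier. The forecaster expected the step to be uphill because the small carbonyl product would be relatively unstable. The forecaster reasoned that this climb would push the transition state toward the product side. The forecaster concluded that the transition state would be late. H1-O5 should be well advanced yet longer than a full hydroxyl bond. H7-C4 should stay noticeably stretched. The forecaster guessed one length for each of these two bonds.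

Now the energies. Energies are given in electronic energy at ωB97M-V/def2-TZVP//B3LYP-D3(BJ)/def2-SVP in the gas phase, unless something else is named, and a barrier is counted from the separated molecules. The two ends of the step come before the saddle point between them. The calculation has a reaction energy in electronic energy between the separate, relaxed molecules of the two sides at ωB97M-V/def2-TZVP//B3LYP-D3(BJ)/def2-SVP in the gas phase that comes to 6.1 kcal/mol. Next comes the height of the saddle point itself. In the calculation, with the saddle point and the minima on both sides kept as optimised at B3LYP-D3(BJ)/def2-SVP, the barrier in electronic energy above the separated molecules in the gas phase comes to 21.8 kcal/mol at B3LYP-D3(BJ)/def2-SVP, 27.4 kcal/mol at B3LYP-D3(BJ)/def2-TZVP, 19.8 kcal/mol at PBE0-D3(BJ)/def2-SVP, 30.5 kcal/mol at ωB97X-D/6-311+G(d,p) and 31.0 kcal/mol at ωB97M-V/def2-TZVP. The blind forecast of 39.0 kcal/mol for the barrier in electronic energy above the separated molecules at ωB97M-V/def2-TZVP//B3LYP-D3(BJ)/def2-SVP in the gas phase lies 8.0 kcal/mol over the calculated value.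

The next question is what it costs to bend each partner into its saddle-point shape. The 52.9 kcal/mol of electronic energy to distort partner A, the 17.0 kcal/mol of electronic energy to distort partner B and the electronic interaction energy of -48.1 kcal/mol between them add up to the barrier of 21.8 kcal/mol in electronic energy above the separated molecules at B3LYP-D3(BJ)/def2-SVP in the gas phase. The electronic distortion energy of partner B at B3LYP-D3(BJ)/def2-SVP in the gas phase, 17.0 kcal/mol, is smaller than that of partner A, 52.9 kcal/mol. The frontier orbitals of the separate partners are the next thing to look at. The gap from the HOMO of partner A to the LUMO of partner B at B3LYP-D3(BJ)/def2-SVP, 6.9 eV, is smaller than the gap from the HOMO of partner B to the LUMO of partner A at B3LYP-D3(BJ)/def2-SVP, 8.1 eV.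

Now the geometry, starting with the path of H7, which travels from C7 to C4. The computed path has H7-C7 at 1.11 Å at the reactant end of the path and H7-C7 at 1.33 Å at the transition state. On the receiving side it has H7-C4 at 1.11 Å at the product end of the path and H7-C4 at 1.35 Å at the transition state. The forecast of 1.35 Å for H7-C4 is exactly the calculated value and counts as a hit. The other moving hydrogen is H1, which travels from O1 to O5. Its departing bond shows O1-H1 at 0.98 Å at the reactant end of the path and O1-H1 at 1.24 Å at the transition state. Its receiving bond shows H1-O5 at 0.97 Å at the product end of the path and H1-O5 at 1.15 Å at the transition state. The forecast of 1.15 Å for H1-O5 is exactly the calculated value and counts as a hit.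

Turning to the look of the transition state, bond orders are Wiberg bond orders in the IAO basis and charges are IAO charges, at B3LYP-D3(BJ)/def2-SVP. Charge moves between the partners on the way up: partner A has given up 0.18 e of charge at the transition state, and partner B has taken up 0.18 e of charge at the transition state. For the bonds to the moving hydrogens, the bond order of H7-C7 at the transition state, 0.48, is larger than that of O1-H1, 0.39, and the bond order of H7-C4 at the transition state, 0.44, and that of H1-O5, 0.49, are about the same. The two carbon-oxygen bonds show C7-O1 with a bond order of 1.35 at the transition state and C4-O5 with a bond order of 1.27. Along the path the bonds change in one stage. H7-C7 and H7-C4 are about equally far along at the transition state, and at the transition state, H1-O5 and O1-H1 are about equally far along. On the whole, the four forming and breaking bonds have made 51% of their change in bond order on average at the transition state, with a synchronicity of 0.96 at the transition state. The blind forecast that the transition state would be late does not hold: the transition state is central.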